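`COC(OC)[C:5]([O:7][CH2:3][C:9]#[CH:6])=[CH2:8]`

C8-C6 has to form and O7-C3 has to break in this reaction: `COC(OC)[C:5]([O:7][CH2:3][C:9]#[CH:6])=[CH2:8]>>COC(OC)[C:5](=[O:7])[CH2:8][CH:6]=[C:9]=[CH2:3]`.

As drawn, from left to right, this step is a propargyl Claisen-type [3,3]-sigmatropic rearrangement to an allene.

What is the molecule on the left? It is a propargyl vinyl ether, and O7 links its two carbon arms. One arm begins at C3, a methylene carbon, and runs through C9 to C6, with a triple bond between C9 and C6 and one hydrogen on C6. The other arm is a vinyl group: C5 is its inner carbon, doubly bonded to the methylene carbon C8, and C5 also carries a dimethoxymethyl group.

What is the molecule on the right? It is a ketone with an allene in one of its side chains. C5 is the carbonyl carbon, with O7 as its oxygen. The allene is the chain C6, C9, C3, with C9 at its centre, one hydrogen on C6 and two on C3.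

Which bonds differ between the two sides? C8-C6 is the new bond, and it joins the vinyl methylene carbon of the left side to the alkyne carbon that bears hydrogen. O7-C3 is lost. C5-O7 rises to a double bond, and C8-C5 drops to a single bond. C3-C9 rises to a double bond, and C9-C6, triple on the left, is double on the right.

In this class one molecule becomes another; the level is B3LYP-D3(BJ)/def2-SVP in the gas phase, for geometries and harmonic frequencies too; the two reaction energies told here are taken between the reactant and the product, each at its lowest located minimum, as the product side's energy less the reactant side's. A correction of -0.8 kcal/mol leads from this step's reaction energy of -27.2 kcal/mol in electronic energy to -28.0 kcal/mol with zero-point energy. Every vibration keeps some energy even at absolute zero, its zero-point energy; as many molecules leave as entered, and what changes is how stiff the vibrations are. Taking every class together, over 14,077 computed steps in which one molecule becomes another, none larger than 26 non-hydrogen atoms, the middle one of the corrections is 0.0 kcal/mol; four in five stay between -0.9 kcal/mol and +1.8 kcal/mol; so a step of no known class is estimated by its electronic reaction energy unchanged, with 1.8 kcal/mol as the margin. Counting this class alone, 197 steps give a median correction of -0.9 kcal/mol, four in five between -1.2 kcal/mol and -0.3 kcal/mol; this step's own correction lies inside that range. The class's rule gives a further step's reaction energy with zero-point energy as its electronic reaction energy less 0.9 kcal/mol, give or take 0.6 kcal/mol, as far as that range reaches from the median; such a margin covers the correction alone and says nothing of how accurate either reaction energy is. Here the rule by the count of molecules leaves -27.2 kcal/mol as it stands, and the calculation gives -28.0 kcal/mol: a gap of 0.8 kcal/mol, inside that rule's margin of 1.8 kcal/mol. With the class known, -27.2 kcal/mol less 0.9 kcal/mol comes to -28.1 kcal/mol, which leaves 0.1 kcal/mol to the computed -28.0 kcal/mol, inside the class's margin of 0.6 kcal/mol; the nearer estimate is the class's.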